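On seeing `COC[NH2+:4][BH3-:3].FC(F)C[CH:9]=[O:7]>>COC[NH:4][BH2:3].FC(F)C[CH2:9][OH:7]` one would expect the formally negative boron to give up H3 readily as a hydride. The step drawn here, read from left to right, is a transfer of two hydrogens from an amine borane to a carbonyl group. Partner A is `[BH3-:3][NH2+:4]COC`, which bears B3, H3, N4 and H4, and partner B is `[O:7]=[CH:9]CC(F)F`, which bears O7 and C9.

The drawing shows H3 on B3 and H4 on N4, and N4 also carries the methoxymethyl group. C9 carries O7 and a methylene that leads on to the difluoromethyl group. H4-O7 and H3-C9 form, H4-N4 and B3-H3 break, and C9-O7 drops to a single bond.

The forecaster reasoned that H3 would travel to C9 as a hydride and that H4 would travel to O7 as a proton. It reasoned that the difluoromethyl group should pull electron density through the methylene and that this should make C9 more electrophilic. The forecaster argued that this pull should lower the barrier. The forecaster thought that the methoxymethyl group on N4 should make H4 somewhat more acidic and should help its transfer. From these points the forecaster inferred a figure for the barrier above the complex. The forecaster expected H4-N4 to be stretched only a little at the transition state, and expected H4-O7 to be still long. The forecaster concluded that the transition state should stand midway between the two ends of the path.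

Now to the computed path. Unless something else is named, barriers are counted from the complex of the two partners and given in free energy (low modes after Grimme, 1 M), in the gas phase, at ωB97M-V/def2-TZVP//B3LYP-D3(BJ)/def2-SVP. How high is the climb? Level after level on the same structures (the saddle point and the minima on both sides, from B3LYP-D3(BJ)/def2-SVP), the barrier in free energy (low modes after Grimme, 1 M) above the complex of the two partners in the gas phase reads 8.8 kcal/mol at B3LYP-D3(BJ)/def2-SVP, 9.8 kcal/mol at M06-2X/6-311+G(d,p), 9.6 kcal/mol at M06-2X/def2-TZVP, 6.2 kcal/mol at PBE0-D3(BJ)/def2-TZVP and 12.0 kcal/mol at ωB97M-V/def2-TZVP. The blind forecast of 21.0 kcal/mol for the barrier in free energy (low modes after Grimme, 1 M) above the complex of the two partners at ωB97M-V/def2-TZVP//B3LYP-D3(BJ)/def2-SVP in the gas phase came out 9.0 kcal/mol too high.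

Across the whole step the calculation has a -20.1 kcal/mol reaction energy in free energy (low modes after Grimme, 1 M) between the minima at the two ends of the path at ωB97M-V/def2-TZVP//B3LYP-D3(BJ)/def2-SVP in the gas phase. The saddle point between the two minima carries a single imaginary frequency of 572i cm-1. In that motion, H3-C9 makes up 47% of the stretching of the four forming and breaking bonds in the imaginary mode, and H4-N4 makes up 11% of the stretching of the four forming and breaking bonds in the imaginary mode.

Take the nitrogen side of the transfer. There the path begins with an H4-N4 distance of 1.03 Å at the reactant end of the path, and the saddle point has an H4-N4 distance of 1.12 Å at the transition state. The forecast of 1.14 Å for H4-N4 came out 0.02 Å too long, which counts as a hit.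

Across the gap from N4, the optimised structure shows an H4-O7 distance of 1.41 Å. The forecast of 1.50 Å for H4-O7 came out 0.09 Å too long, which counts as a hit. The alcohol then carries an H4-O7 distance of 0.97 Å at the product end of the path.

The other hydrogen, H3, is still to place. On boron it begins with a B3-H3 distance of 1.23 Å at the reactant end of the path, and at the saddle point it shows a B3-H3 distance of 1.35 Å at the transition state. Toward carbon the saddle point has an H3-C9 distance of 1.44 Å, and the alcohol ends with an H3-C9 distance of 1.11 Å at the product end of the path.

What about charge moving between the two molecules? Bond orders are Wiberg bond orders in the IAO basis and charges are IAO charges, at B3LYP-D3(BJ)/def2-SVP. Partner A has given up 0.26 e of charge at the transition state, and partner B has taken up 0.26 e of charge at the transition state. At the boron, the calculation pairs B3 with a charge of -0.36 e at the reactant end of the path with B3 with a charge of -0.20 e at the transition state. The carbonyl oxygen has O7 with a charge of -0.38 e at the reactant end of the path beside O7 with a charge of -0.54 e at the transition state.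

Bending each molecule toward the saddle-point shape carries a price. The electronic distortion energy of partner A at B3LYP-D3(BJ)/def2-SVP in the gas phase, 17.5 kcal/mol, is larger than that of partner B, 12.7 kcal/mol. Set against that price stands an electronic interaction energy of -31.2 kcal/mol between the two distorted partners at the transition state at B3LYP-D3(BJ)/def2-SVP in the gas phase.

Then comes the question of how far each bond has travelled. For the hydrogen H3, B3-H3 has made 43% of its change in bond order at the transition state, and H3-C9 has made 40% of its change in bond order. For the hydrogen H4, H4-N4 has made 25% of its change in bond order, and H4-O7 has made 25% of its change in bond order. Beside these transfers, the saddle point has a C9-O7 bond order of 1.42 and a B3-N4 bond order of 0.90. Along the path the bonds change in one stage, and on average the four forming and breaking bonds stand at 33% of their change in bond order at the transition state. The blind forecast that the transition state would be central does not hold: the saddle point is early.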